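`C/[N:1]=[N+:2](\C)[N-:6]c1ccccc1.C[C:8]#[CH:5]>>C[N:1]1[N:2](C)[N:6](c2ccccc2)[CH:5]=[C:8]1C`

`C/[N:1]=[N+:2](\C)[N-:6]c1ccc(F)cc1.C[C:8]#[CH:5]>>C[N:1]1[N:2](C)[N:6](c2ccc(F)cc2)[CH:5]=[C:8]1C`

Taken from left to right as drawn, each of the two reactions is a 1,3-dipolar cycloaddition of an azimine to an alkyne.

In both the phenyl member and the 4-fluorophenyl member, the left-hand side holds the same alkyne, propyne, with the triple bond C8-C5, a methyl group on C8 and a hydrogen on C5. Beside it stands an open chain of three nitrogen atoms. N1 bears a methyl group and is doubly bonded to N2; N2 bears another methyl group and the positive formal charge, and is singly bonded to N6; N6 bears the negative formal charge and an aromatic ring.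

The right-hand side of each reaction is one uncharged molecule with a ring of five atoms, running N1, N2, N6, C5, C8. It has two bonds that the left-hand side lacks: N1-C8 forms and N6-C5 forms. N1-N2 drops to a single bond, and C8-C5 drops to a double bond. No link between two atoms is gone.

The one group that is changed is the group on N6: phenyl in the phenyl member, 4-fluorophenyl in the 4-fluorophenyl member. On both sides of each reaction, this group stands directly on N6, an atom whose bonds change. The fluorine stands on the ring carbon opposite the one bonded to N6, further off from the atoms whose bonds change.

Both reaction energies are defined alike: the difference between the separate, relaxed molecules of the two sides, with the left-hand side subtracted; the same structures, those optimised at B3LYP-D3(BJ)/def2-SVP, are used at both levels; the reaction energies compared are electronic ones, for the gas phase; reaction energies are ranked with their signs, the more negative being the lower, and not ranked at 1.0 kcal/mol or less apart.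

At B3LYP-D3(BJ)/def2-SVP the phenyl member shows a reaction energy of -65.6 kcal/mol, the 4-fluorophenyl member one of -54.3 kcal/mol; the phenyl member's reaction energy is the lower of the two, by 11.3 kcal/mol.

At B3LYP-D3(BJ)/def2-TZVP the reaction energy of the phenyl member is -56.1 kcal/mol and that of the 4-fluorophenyl member -46.4 kcal/mol; the difference comes to 9.7 kcal/mol, and the lower value belongs to the phenyl member.

The difference, the 4-fluorophenyl member's reaction energy less the phenyl member's, is what a formal exchange would cost or give: the 4-fluorophenyl member's reaction forwards together with the phenyl member's backwards.

From B3LYP-D3(BJ)/def2-SVP to B3LYP-D3(BJ)/def2-TZVP, +9.5 kcal/mol is the shift of the phenyl member's reaction energy and +7.9 kcal/mol that of the 4-fluorophenyl member's; with its sign, the difference is +11.3 kcal/mol before and +9.7 kcal/mol after the change, 1.6 kcal/mol apart.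

For 590 counted pairs from 390 reactions of the class, the median sizes are 9.5 kcal/mol for the shift of a reaction energy and 1.1 kcal/mol for the change of a difference; in eight pairs out of ten the change stays at 1.8 kcal/mol or less; a lower member is named at B3LYP-D3(BJ)/def2-SVP in 463 pairs; at B3LYP-D3(BJ)/def2-TZVP that member stays lower in 425, gives way in none, and the call is too close in 38; this pair is one of the pairs counted for the class.

For one more pair from the class, estimate the difference at B3LYP-D3(BJ)/def2-TZVP by the one at B3LYP-D3(BJ)/def2-SVP; eight times out of ten the two lie within 1.8 kcal/mol; in 425 of the 463 ranked pairs the lower member stays the same; one reaction energy alone shifts by 9.5 kcal/mol in the median, at least double the 1.1 kcal/mol of a difference; the 1.8 kcal/mol reflects how the differences scatter, not how accurate either level is.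

The rule, applied to this pair, misses by 1.6 kcal/mol, within the 1.8 kcal/mol allowed; the phenyl member stays the lower member, at B3LYP-D3(BJ)/def2-SVP and at B3LYP-D3(BJ)/def2-TZVP.

How often such an estimate holds was counted on some computed cases of the class; for further cases it may hold less often.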